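`C[C:4]1=[C:9](c2ccncc2)[CH2:6][C:1](=O)[O:3][CH2:8]1`

Start with the groups, and keep your eye on the ring. C4 carries a methyl group. C9 carries a pyridyl group, and C4 and C9 share the ring's double bond. C6 and C8 are methylene carbons: C6 is bonded to C9, and C8 is bonded to C4. C1 is a carbonyl carbon, bonded to C6 and to the ring oxygen O3, and O3 in turn is bonded to C8. So you are looking at a cyclic ester whose ring also holds an alkene. Here is the step as drawn, with labels on the reacting atoms: `C[C:4]1=[C:9](c2ccncc2)[CH2:6][C:1](=O)[O:3][CH2:8]1>>C[C:4]([C:9](c1ccncc1)=[CH2:6])=[CH2:8].O=[C:1]=[O:3]`. As drawn, from left to right, this step is a retro-hetero-Diels-Alder loss of carbon dioxide from a 3,6-dihydro-2-pyranone to a diene.

What can you read off by comparing the two sides? C6-C1 breaks and C8-O3 breaks, so C1 leaves with both of its oxygens as carbon dioxide. O3-C1 rises to a double bond. C6-C9 rises to a double bond and C4-C8 rises to a double bond, while C9-C4 drops to a single bond. Now trace the chain C8, C4, C9, C6 on the right-hand side of the scheme. It is the diene, and the methyl group stays on C4 while the pyridyl group stays on C9.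

What would you expect from these drawings alone? Take a forecaster who saw only the structures and the bonds that change. The forecaster reasoned that electrons would move around the ring in a single concerted shift, so it expected one transition state, no intermediate and one stage. The forecaster judged that the two breaking bonds would differ. It expected C8-O3 to stretch first because the ester oxygen and the developing carbon dioxide should readily take up the departing electron density, and C6-C1 should lag behind. The forecaster thought that neither the pyridyl group nor the methyl group would be strongly activating. It reasoned that the gain in conjugation and the stability of carbon dioxide would bring the barrier below that of simple retro cycloadditions of carbocycles. The forecaster assumed that the electronic reaction energy would be close to neutral, so it expected a central transition state. Pick an estimate of your own at this point, and hold on to it as you read.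

Now follow the path itself. Unless something else is named, an energy here is an electronic energy at B3LYP-D3(BJ)/def2-SVP in the gas phase, and a barrier is counted from the minimum at the reactant end of the path. Charges are IAO charges and bond orders are Wiberg bond orders in the IAO basis. Your eyes belong on the two ring bonds that have to break, so take those two and read them at a point near the start of the stretch. In the calculation, 4% into the stretch of the path in which the bonds change, the electronic energy at B3LYP-D3(BJ)/def2-SVP in the gas phase stands at 14.5 kcal/mol above the minimum at the reactant end of the path; C6-C1 is 1.52 Å long (bond order 0.94), C8-O3 is 1.63 Å long (0.83). Keep those two lengths in your notes.

Where does the transition state lie on this stretch? The transition state comes at 52% of the stretch of the path in which the bonds change. The blind forecast that the transition state would be central holds: judged by how far the bond changes have come, the transition state is central.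

And how high is the summit? The climb comes out as a 38.7 kcal/mol barrier in electronic energy above the minimum at the reactant end of the path at B3LYP-D3(BJ)/def2-SVP in the gas phase. Set beside it, the calculation has a 44.9 kcal/mol barrier in electronic energy above the minimum at the reactant end of the path at ωB97M-V/def2-TZVP//B3LYP-D3(BJ)/def2-SVP in the gas phase. The blind forecast of 35.0 kcal/mol for the barrier in electronic energy above the minimum at the reactant end of the path at B3LYP-D3(BJ)/def2-SVP in the gas phase was 3.7 kcal/mol too low.

Next, set the two ring bonds against each other. Do they change together or one after the other? C8-O3 reaches half of its change at 39% of the stretch of the path in which the bonds change, and C6-C1 reaches half of its change at 63% of that stretch. At the transition state, C8-O3 is further along than C6-C1. The blind forecast that C8-O3 would change before C6-C1 along the path holds: along the path C6-C1 lags behind C8-O3. Then the shape of the whole path: the forecast that the path would run in one stage holds: along the path the bonds change in one stage.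

Now return to the transition state on the computed path, get out your notes, and read the two ring bonds there. 52% into the stretch of the path in which the bonds change, the electronic energy at B3LYP-D3(BJ)/def2-SVP in the gas phase stands at 38.7 kcal/mol above the minimum at the reactant end of the path; C6-C1 is 1.73 Å long (bond order 0.65), C8-O3 is 2.23 Å long (0.26). The point at 52% of that stretch is not the path's end: its energy stands 39.1 kcal/mol above the minimum at the product end of the path. The calculation gives a -0.4 kcal/mol reaction energy in electronic energy between the minima at the two ends of the path at B3LYP-D3(BJ)/def2-SVP in the gas phase.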